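Hydrogen alone sits on the two end carbons of the three-atom chain, and one methyl group sits on each alkene carbon: `[CH:7]#[N+:8][CH2-:9].C/[CH:3]=[CH:2]/C>>C[C@@H:3]1[CH:7]=[N:8][CH2:9][C@H:2]1C`. As drawn, from left to right, this step is a 1,3-dipolar cycloaddition of a nitrile ylide to an alkene. The nitrile ylide is a chain of three heavy atoms, C7, N8 and C9. C7 bears one hydrogen and is joined to N8 by a triple bond. N8 carries the formal positive charge and bears no hydrogen. C9 is a methylene end and carries the formal negative charge. No carbon substituent stands anywhere on this chain. The alkene partner is a chain of four carbons with its double bond in the centre, between C3 and C2. Each of these two carbons bears one hydrogen and one methyl group, and the two methyl groups are drawn trans across the double bond. The reacting ends of the ylide are C7 and C9, and the reacting carbons of the alkene are C3 and C2. Two bonds form: C7-C3 joins the hydrogen-bearing end of the ylide to one alkene carbon, and C9-C2 joins the methylene end to the other. C3-C2 drops to a single bond. The product is a neutral cyclic imine with no formal charges. Its five-membered ring runs through C3, C7, N8, C9 and C2, with a double bond between C7 and N8. C7 keeps its hydrogen and C9 its two, while C3 and C2 each bear a methyl group and a hydrogen and are stereocentres as drawn. Gas phase, electronic energies, barriers from the separated molecules; the geometries come from B3LYP-D3(BJ)/def2-SVP. From B3LYP-D3(BJ)/def2-SVP to ωB97M-V/def2-TZVP this step's barrier goes from 7.9 kcal/mol to 10.5 kcal/mol: by +2.6 kcal/mol. Among the 102 steps of its class computed alike the median move is +2.7 kcal/mol; between +2.2 kcal/mol and +3.2 kcal/mol lie eight of ten: this step lies inside that span. For a next step of this class computed alike: add the class's median to the barrier at B3LYP-D3(BJ)/def2-SVP and allow for 0.5 kcal/mol: so near the sum came to the barrier at ωB97M-V/def2-TZVP in eight of ten or more of these steps. Tried on this step: 10.6 kcal/mol expected, 10.5 kcal/mol found at ωB97M-V/def2-TZVP: off by 0.1 kcal/mol, inside the allowance.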